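Same two starting materials, four ways to join them: the furan `CO[c:8]1[cH:1][cH:5]o[cH:7]1` and the aldehyde `Clc1ccccc1[CH:4]=[O:9]`. In the furan, C5 and C7 are the two ring carbons next to the ring oxygen. C7 stands beside C8, the carbon with the methoxy group, and C5 stands beside C1. In the aldehyde, C4 is the carbon and O9 the oxygen of the carbonyl group. The aldehyde adds across C5 and C7, and the fork lies in which end goes where. Drawn for one of the paths, the step looks like this: `CO[c:8]1[cH:1][cH:5]o[cH:7]1.Clc1ccccc1[CH:4]=[O:9]>>CO[C:8]1=[CH:1][C@H:5]2O[C@@H:7]1[C@H:4](c1ccccc1Cl)[O:9]2`.

On the two meta paths, C7-C4 forms and C5-O9 forms. On the two para paths, the ends of the aldehyde change partners: C5-C4 forms and C7-O9 forms. Whichever pair it is, C4-O9 drops to a single bond, C1-C5 and C7-C8 drop to single bonds, and C8-C1 rises to a double bond. The products are `COC1=C[C@H]2O[C@@H]1[C@H](c1ccccc1Cl)O2` for exo meta, `COC1=C[C@@H]2O[C@H]1O[C@@H]2c1ccccc1Cl` for endo para, `COC1=C[C@@H]2O[C@H](c3ccccc3Cl)[C@H]1O2` for endo meta and `COC1=C[C@H]2O[C@@H]1O[C@@H]2c1ccccc1Cl` for exo para. Within each pair the same two bonds form, and the names endo and exo and the drawn stereochemistry tell the paths apart.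

That leaves three things to settle. How far has each new bond come at each transition state? How high is each barrier from the shared starting pair? Does the choice of bonds or the choice between endo and exo count for the gaps?

On all four paths the reacting atoms form a ring of six atoms at the transition state. To judge progress we need a yardstick: the bond orders are of Wiberg's kind, in the IAO basis, at B3LYP-D3(BJ)/def2-SVP. Begin with exo meta, where the optimised structure has 1.84 Å for C7-C4 and 2.00 Å for C5-O9 at the transition state of the exo meta path. For this structure, C7-C4 has made 67% of its change in bond order, and C5-O9 has made 42% of its change in bond order.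

Now the other pair of bonds, on the endo para path, with 1.88 Å for C5-C4 and 1.97 Å for C7-O9 at the transition state of the endo para path. Here C5-C4 has made 63% of its change in bond order, and C7-O9 has made 44% of its change in bond order.

Back to the meta bonds under the endo name: the calculation locates 1.86 Å for C7-C4 and 2.01 Å for C5-O9 at the transition state of the endo meta path. In this structure C7-C4 has made 65% of its change in bond order, and C5-O9 has made 40% of its change in bond order.

The fourth path, exo para, has 1.88 Å for C5-C4 and 1.98 Å for C7-O9 at the transition state of the exo para path. Its progress reads alongside the others: C5-C4 has made 64% of its change in bond order, and C7-O9 has made 44% of its change in bond order.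

Next, the heights of these four saddle points. The level is ωB97M-V/def2-TZVP//B3LYP-D3(BJ)/def2-SVP in the gas phase, the energies are given in electronic energy and a barrier is counted from the separated molecules, unless something else is named. Set from that shared zero, the four paths line up as follows, in rising order of the barrier in electronic energy above the separated molecules at ωB97M-V/def2-TZVP//B3LYP-D3(BJ)/def2-SVP in the gas phase: the endo meta path, 15.4 kcal/mol; the exo meta path, 18.1 kcal/mol; the endo para path, 22.0 kcal/mol, and the exo para path, 22.5 kcal/mol, about the same.

Take the two paths that make the same meta bonds: the barrier in electronic energy above the separated molecules at ωB97M-V/def2-TZVP//B3LYP-D3(BJ)/def2-SVP in the gas phase of the endo meta path lies 2.7 kcal/mol below that of the exo meta path. As the verdict on that pair, the endo meta path is favoured over the exo meta path, of the paths computed. Over all four paths there is a range of 7.1 kcal/mol between the lowest and the highest value of the barrier in electronic energy above the separated molecules at ωB97M-V/def2-TZVP//B3LYP-D3(BJ)/def2-SVP in the gas phase in the series.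

What sets the meta transition states apart in their bonds? Looking at the exo structure, at the transition state of the exo meta path, C5-O9 is less advanced than C7-C4. Its endo partner reads the same way round: at the transition state of the endo meta path, C7-C4 is further along than C5-O9.

Where do the saddle points stand along their paths? The transition state is central in all four paths.

How do the four products stand against the starting pair? The calculation has a reaction energy on the exo meta path of -4.7 kcal/mol in electronic energy between the separate, relaxed molecules of the two sides at ωB97M-V/def2-TZVP//B3LYP-D3(BJ)/def2-SVP in the gas phase. Next comes a reaction energy on the endo para path of -4.9 kcal/mol in electronic energy between the separate, relaxed molecules of the two sides at ωB97M-V/def2-TZVP//B3LYP-D3(BJ)/def2-SVP in the gas phase. Beside it stands a reaction energy on the endo meta path of -5.8 kcal/mol in electronic energy between the separate, relaxed molecules of the two sides at ωB97M-V/def2-TZVP//B3LYP-D3(BJ)/def2-SVP in the gas phase. The remaining product shows a reaction energy on the exo para path of -4.3 kcal/mol in electronic energy between the separate, relaxed molecules of the two sides at ωB97M-V/def2-TZVP//B3LYP-D3(BJ)/def2-SVP in the gas phase.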